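Start with what has to be made in `CC(C)[N:5]=[N+:4]=[N-:7].CC[C:8](C)=[CH2:1]>>CC[C@@:8]1(C)[N:7]=[N:4][N:5](C(C)C)[CH2:1]1`: N5-C1 and N7-C8 are the new bonds, and the drawing shows no bond that breaks outright. As drawn, from left to right, this step is a 1,3-dipolar cycloaddition of an azide to an alkene. Partner A is `CC(C)[N:5]=[N+:4]=[N-:7]`, which bears N4, N5 and N7, and partner B is `[CH2:1]=[C:8](C)CC`, which bears C1 and C8. On the drawing, C1-C8 drops to a single bond, and so does N5-N4. N4 is the middle of the azide chain, bonded to N5 and N7, and it takes on no new partner. The product is a ring of five atoms, running C8, N7, N4, N5, C1.

Now look at what sits on those atoms. N5 carries the isopropyl group. C1 is a plain methylene end. C8 carries a methyl group and an ethyl group, and it has no hydrogen. That leaves one end of the alkene plain and the other loaded, and a synthetic chemist has some practical questions. How far has each new bond come at the saddle point? Which partner hands over electrons? What does it cost to bend each partner into shape? How high is the climb, and where does the step end?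

Take the geometry. The optimised saddle point has 2.15 Å for N5-C1 and 2.17 Å for N7-C8 at the transition state. In the finished ring the calculation has N5-C1 at 1.46 Å at the product end of the path and N7-C8 at 1.50 Å. For how far the bonds have come, the charges are IAO charges and the bond orders are of Wiberg's kind, in the IAO basis, at B3LYP-D3(BJ)/def2-SVP. The bond order of N5-C1 at the transition state, 0.33, and that of N7-C8, 0.33, are about the same. N5-C1 stands at 34% of its change in bond order at the transition state, and N7-C8 stands at 35% of its change in bond order. The old bonds at this point show an N5-N4 bond order of 1.43 and a C1-C8 bond order of 1.53. The structure also has a synchronicity of 0.99 at the transition state. The saddle point is early, and the path runs in one stage.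

What moves over the top? The saddle point has a single imaginary frequency of 384i cm-1, and of the stretching of the two forming bonds in the imaginary mode, N5-C1 makes up 42%.

Next, the electrons. Partner B has given up 0.05 e of charge at the transition state, and partner A has taken up 0.05 e of charge at the transition state. Look also at the frontier orbitals of the starting molecules: the gap from the HOMO of partner A to the LUMO of partner B at B3LYP-D3(BJ)/def2-SVP, 7.4 eV, is larger than the gap from the HOMO of partner B to the LUMO of partner A at B3LYP-D3(BJ)/def2-SVP, 6.1 eV.

Now the bill, and here the level is PBE0-D3(BJ)/def2-SVP//B3LYP-D3(BJ)/def2-SVP in the gas phase, energies are told in electronic energy and a barrier is measured from the complex of the two partners, save where something else is named. For bending the two partners into shape, the electronic distortion energy of partner A at B3LYP-D3(BJ)/def2-SVP in the gas phase, 21.8 kcal/mol, is larger than that of partner B, 8.1 kcal/mol. Set against that stands an electronic interaction energy of -14.4 kcal/mol between the two distorted partners at the transition state at B3LYP-D3(BJ)/def2-SVP in the gas phase. The 21.8 kcal/mol of electronic energy to distort partner A, the 8.1 kcal/mol of electronic energy to distort partner B and the electronic interaction energy of -14.4 kcal/mol between them add up to the barrier of 15.5 kcal/mol in electronic energy above the separated molecules at B3LYP-D3(BJ)/def2-SVP in the gas phase.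

How high is the climb, then? The calculation gives a barrier of 19.2 kcal/mol at PBE0-D3(BJ)/def2-SVP//B3LYP-D3(BJ)/def2-SVP in the gas phase, in electronic energy, above the complex of the two partners. Where does the step end? The ring closes with a reaction energy of -31.5 kcal/mol at PBE0-D3(BJ)/def2-SVP//B3LYP-D3(BJ)/def2-SVP in the gas phase, in electronic energy, between the minima at the two ends of the path.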